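A: The bonds to make and break come straight from the drawing, `C1[C@@H](c2[cH:4][cH:8][c:5]3c(CCN3S(=O)(c3ccccc3)=O)c2)[C@@H]1NCc1ccccc1.F[C:2](F)F>>F[C:2](F)([C@H:8]1[CH:4]=C([C@@H]2C[C@H]2NCc2ccccc2)C=C2CCN(S(=O)(c3ccccc3)=O)[C:5]21)F`: C8-C2 forms, and no bond breaks.

B: So what kind of step do we have?

A: What happens here is an attack of a small carbon radical on a carbon of a six-membered aromatic ring.

B: Which atoms and groups surround the new bond?

A: C2 is the carbon of the trifluoromethyl radical and carries three fluorines. C8 is a ring carbon with one hydrogen, bonded to C4 and C5. C5 carries the sulfonamide nitrogen. That nitrogen bears a phenylsulfonyl group and lies in a five-membered ring. Next to C4 stands the ring carbon with the side chain. That side chain is a three-membered ring carrying a benzylamino group.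

B: What becomes of the hydrogen on C8?

A: It stays there in the drawn product, where C8 has four neighbours: C2, C4, C5 and that hydrogen.

B: And the ring bonds at C8?

A: In the drawn product, C4-C8 becomes a single bond, and C8-C5 turns into a single bond. C5 carries the unpaired electron as drawn.

B: Let us put numbers on those two ring bonds. What do they measure in the reactant?

A: The ring has a C4-C8 distance of 1.39 Å at the start of the path and C8-C5 measuring 1.38 Å at the reactant end.

B: Now the transition state. How long is the forming bond, and what do the two ring bonds measure beside it?

A: The calculation shows C8-C2 measuring 2.20 Å at the saddle, beside a C4-C8 separation of 1.42 Å in the transition state and C8-C5 measuring 1.41 Å at the saddle point.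

B: And in the product?

A: The new bond has C8-C2 at 1.53 Å in the path's last minimum, beside C4-C8 at 1.51 Å in the path's last minimum and C8-C5 measuring 1.49 Å at the product end.

B: How large is the barrier?

A: For the energies, the scale is gas-phase electronic energy, from the separate molecules, unless said otherwise. Both energies and geometries come from a neural network potential, OrbMol v2. For this addition, the calculation arrives at a barrier that comes to 2.7 kcal/mol. The barrier is that of a single starting conformer.

B: Where does the step end?

A: The two sides are separated by a reaction energy that comes to -23.2 kcal/mol between the separated, relaxed molecules of both sides. The potential imitates ωB97M-V/def2-TZVPD. A shift fitted to DFT on related steps raised the energy of the separated reactants by four tenths of a kcal/mol.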